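`C[C:6](=O)[C@@:7]1(C)[CH:8]=[CH:2][C:4](c2ccoc2)=[CH:9]1`

The five-membered carbon ring of the reactant holds one quaternary carbon, C7, which bears a methyl group and an acetyl group bound through its carbonyl carbon C6. The ring neighbours of C7 are C8 and C9, and each of these carries one hydrogen. C9 is double-bonded to C4, which bears a furan ring. C8 is double-bonded to C2, and C2 is joined to C4. The reaction as drawn is `C[C:6](=O)[C@@:7]1(C)[CH:8]=[CH:2][C:4](c2ccoc2)=[CH:9]1>>C[C:6](=O)[C@H:9]1[C:7](C)=[CH:8][CH:2]=[C:4]1c1ccoc1`. Read from left to right, C6-C7 breaks and C6-C9 forms, so the acetyl group passes from C7 to its neighbour C9. In the drawing, C7-C8 and C4-C2 rise to double bonds, while C9-C4 and C2-C8 drop to single bonds. C9 now carries the acetyl group and one hydrogen, and C7 keeps its methyl group. The step drawn here, read from left to right, is a [1,5]-sigmatropic shift of an acyl group around a cyclopentadiene ring.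

The forecaster pictured a bridged transition state in which C6 would be bonded weakly to both C7 and C9. It reasoned that this bridging would bring the barrier below that of a simple alkyl shift. Because C6 would bond to both ring carbons in that geometry, C6-C7 should break and C6-C9 should form together. The path should then run smoothly in one stage, and the transition state should lie near the middle, neither reactant-like nor product-like. From this picture the forecaster inferred a value for the barrier.

The setting, unless another is named: electronic energy, B3LYP-D3(BJ)/def2-SVP, the gas phase, with a barrier measured from the minimum at the reactant end of the path. Throughout, the bond orders are of Wiberg's kind, in the IAO basis. The atoms to keep in view along the path are C6, C7 and C9. The point at 1% of the stretch of the path in which the bonds change has an electronic energy at B3LYP-D3(BJ)/def2-SVP in the gas phase of 5.0 kcal/mol above the minimum at the reactant end of the path, with 2.28 Å for C6-C9 (bond order 0.07), 1.59 Å for C6-C7 (0.85). Where does the transition state lie? The transition state comes at 55% of the stretch of the path in which the bonds change. How far have the two bonds come there? The blind forecast that the transition state would be central holds: early or late is judged here by the bond orders: on average the two forming and breaking bonds have come 47% of their way at the transition state (early under 40%, late over 60%), which makes it central; the place on the way, in per cent of the stretch, is a second measure. In what sequence do the two bonds change? C6-C7 reaches half of its change at 54% of the stretch of the path in which the bonds change. C6-C9 reaches half of its change at 58% of that stretch. The blind forecast that the two bonds would change together along the path is left without a verdict here. On the shape of the path, the forecast that the path would run in one stage holds: the path runs in one stage.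

Beyond the transition state the bonds to watch remain C6-C9 and C6-C7. The point at 75% of the stretch of the path in which the bonds change has an electronic energy at B3LYP-D3(BJ)/def2-SVP in the gas phase of 7.6 kcal/mol above the minimum at the reactant end of the path, with 1.66 Å for C6-C9 (bond order 0.79), 2.13 Å for C6-C7 (0.14). At 75% of that stretch the path is not yet at its end: the energy there lies 14.2 kcal/mol above the minimum at the product end of the path. The step has a -6.6 kcal/mol reaction energy at B3LYP-D3(BJ)/def2-SVP in the gas phase, in electronic energy, between the minima at the two ends of the path. How high is the barrier? The calculation gives a barrier of 21.0 kcal/mol at ωB97M-V/def2-TZVP//B3LYP-D3(BJ)/def2-SVP in the gas phase, in electronic energy, above the minimum at the reactant end of the path, beside a barrier of 17.7 kcal/mol at B3LYP-D3(BJ)/def2-SVP in the gas phase, in electronic energy, above the minimum at the reactant end of the path. The blind forecast of 25.0 kcal/mol for the barrier in electronic energy above the minimum at the reactant end of the path at B3LYP-D3(BJ)/def2-SVP in the gas phase proved 7.3 kcal/mol too high.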